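Notes on one swap in a cycloaddition. Start with what is drawn. The alkyne `[CH:1]#[C:8]c1ncco1` has a hydrogen on its end carbon C1 and an oxazole ring on C8, and it stays the same in both reactions. The diazo partner changes: in `C[Si](C)(C)[CH:3]=[N+:2]=[N-:7]` C3 carries a trimethylsilyl group, in `CC(C)(C)OC(=O)[CH:3]=[N+:2]=[N-:7]` a tert-butoxycarbonyl group, and in each C3 also keeps one hydrogen. C3 is bonded to N2, and N2 to the end nitrogen N7. Drawn for the silyl case, with labels on the reacting atoms, the reaction is `C[Si](C)(C)[CH:3]=[N+:2]=[N-:7].c1coc([C:8]#[CH:1])n1>>C[Si](C)(C)[C@@H:3]1[N:2]=[N:7][C:8](c2ncco2)=[CH:1]1`. C3 and C1 join, N7 and C8 join, and a ring of five atoms closes: C3, N2, N7, C8, C1. Two bonds form, C3-C1 and N7-C8. The varied group sits on an atom that gains a bond, and nothing else differs between the two reactions.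

The forecaster assumed that the oxazole ring would leave the alkyne somewhat short of electrons, so that the height of the filled orbital of the diazo compound should count for a great deal. The forecaster reasoned that the tert-butoxycarbonyl group would pull electron density out of C3 and lower that orbital. It reasoned that bending C3 toward C1 would give up part of the delocalisation into the carbonyl group, and it judged that this would add a distortion cost. The forecaster expected the trimethylsilyl group to keep C3 richer in electrons, with a higher filled orbital and no such delocalisation to give up. It expected the trimethylsilyl member to have the lower barrier, and it guessed a size for the gap as well.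

The level is ωB97M-V/def2-TZVP//B3LYP-D3(BJ)/def2-SVP in the gas phase, the energies are given in electronic energy and a barrier is counted from the separated molecules, unless something else is named. The blind forecast that the trimethylsilyl member would have the lower barrier holds: the barrier in electronic energy above the separated molecules at ωB97M-V/def2-TZVP//B3LYP-D3(BJ)/def2-SVP in the gas phase for the trimethylsilyl member, 14.8 kcal/mol, is lower than that for the tert-butoxycarbonyl member, 17.1 kcal/mol. Now the gap itself: the blind forecast of 3.0 kcal/mol for the gap by which the trimethylsilyl member would lie below the other, both barriers taken in electronic energy above the separated molecules at ωB97M-V/def2-TZVP//B3LYP-D3(BJ)/def2-SVP in the gas phase, came out 0.7 kcal/mol too large, which counts as a hit. For later reference, the barrier in electronic energy above the separated molecules at ωB97M-V/def2-TZVP//B3LYP-D3(BJ)/def2-SVP in the gas phase of the tert-butoxycarbonyl member lies 2.3 kcal/mol above that of the trimethylsilyl member.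

On to the transition states. By bond order is meant the Wiberg bond order in the IAO basis, by charge the IAO charge, at B3LYP-D3(BJ)/def2-SVP. The group stands on C3. C3-C1 is the bond to look at now, beside N7-C8. C3-C1 is further along than N7-C8 at the transition state of the trimethylsilyl member, and at the transition state of the tert-butoxycarbonyl member, C3-C1 is further along than N7-C8. The transition state is early in both members. Across the pair, the two members are about the same in the share of its change in bond order that C3-C1 has made, the share of its change in bond order that N7-C8 has made, the charge on C1 and the charge on C8, all at the transition state.

Now where the step ends. The reaction energy in electronic energy between the separate, relaxed molecules of the two sides at ωB97M-V/def2-TZVP//B3LYP-D3(BJ)/def2-SVP in the gas phase for the trimethylsilyl member, -61.0 kcal/mol, is lower than that for the tert-butoxycarbonyl member, -50.9 kcal/mol. There is a second pair of barriers to set beside the first. The barrier in electronic energy above the separated molecules at B3LYP-D3(BJ)/def2-SVP in the gas phase for the tert-butoxycarbonyl member, 12.6 kcal/mol, is higher than that for the trimethylsilyl member, 10.2 kcal/mol.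

Back to the transition states and the two ends of the diazo unit. C3 carries the varied group, and the charge on C3 at the transition state of the trimethylsilyl member, -0.40 e, is more negative than that at the transition state of the tert-butoxycarbonyl member, -0.16 e. The other end is N7, where the charge on N7 at the transition state of the tert-butoxycarbonyl member, -0.04 e, is more positive than that at the transition state of the trimethylsilyl member, -0.10 e. Does the charge on N7 at the transition state go along with the barrier here?

In this pair the lower barrier in electronic energy above the separated molecules at ωB97M-V/def2-TZVP//B3LYP-D3(BJ)/def2-SVP in the gas phase goes with the more negative charge on N7 at the transition state.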